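What happens to the bonds in `C/[N:4]=[C:2](\c1ccc(-c2ncco2)cc1)[N:6]=[N+:8]=[N-:9]>>C[n:4]1[c:2](-c2ccc(-c3ncco3)cc2)[n:6][n:8][n:9]1`, and what does the barrier of this step come to in two kinds of calculation?

The one bond that has to be made is N4-N9, and the drawing marks no bond for breaking. In the same step, N4-C2 drops to a single bond and C2-N6 gains double-bond character. As drawn, from left to right, this step is an azide-tetrazole ring closure.

Take the reactant atom by atom. Its central carbon, C2, has three partners. The double bond goes to N4, and N4 carries a methyl group. A single bond goes to N6, the inner nitrogen of the azide chain N6, N8, N9. The third partner is a benzene ring, and the para carbon of that ring carries an oxazole ring, joined through the oxazole carbon that lies between its oxygen and its nitrogen. The drawing puts a formal positive charge on N8 and a formal negative charge on N9. The five atoms N4, C2, N6, N8 and N9 form an open chain, with N4 and N9 at its two ends.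

The product joins those ends in a five-membered ring, a tetrazole of one carbon and four nitrogens, drawn with no formal charges. In it N4 bears the methyl group, and C2 bears the benzene ring with its oxazole.

Geometries from B3LYP-D3(BJ)/def2-SVP; on them electronic energies in the gas phase, barriers from the reactant at its lowest located minimum. From M06-2X/def2-TZVP to ωB97M-V/def2-TZVP this step's barrier goes from 16.8 kcal/mol to 13.9 kcal/mol: by -2.9 kcal/mol. The median move among 430 steps of its class computed alike is -3.4 kcal/mol; eight of ten moves range from -3.6 kcal/mol to -2.9 kcal/mol: this step lies at the upper edge of that span. For a next step computed alike, put the ωB97M-V/def2-TZVP barrier at the M06-2X/def2-TZVP barrier plus the class's median, allowance 0.5 kcal/mol: of the steps counted, eight of ten or more bear that out. If nothing is added, this step's barrier at M06-2X/def2-TZVP is 2.9 kcal/mol off the one at ωB97M-V/def2-TZVP; the sum with the median, 13.4 kcal/mol, is 0.5 kcal/mol off, within the allowance. The 430 steps counted include this step.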